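In `C[C:8](C)=[NH:9].N[CH:7](N)O>>C[C:8](C)([NH2:9])[C:7](N)(N)O`, where C7-C8 and H7-N9 have to be made and C7-H7 has to be broken, what is the barrier of the step, where does it stand among the steps of its class, and what is to be allowed for on a next step?

In this step a carbon-carbon bond forms, a hydrogen-nitrogen bond forms, a carbon-hydrogen bond breaks and a carbon-nitrogen double bond becomes a single bond; the steps of its class, steps that start from two molecules, taken from a public data set and computed anew, all share this pattern of bonds between the same elements. In the steps of one class the same bonds change and the same ones share an atom; the members have at most 10 non-hydrogen atoms.

One molecule is the imine of acetone: C8 carries two methyl groups and a double bond to N9, and N9 carries one hydrogen. C8 has no hydrogen, and N9 is its only neighbour other than carbon. The other molecule is diaminomethanol: its single carbon, C7, carries two amino groups, one hydroxyl group and H7, the only hydrogen on that carbon. Both molecules are neutral and neither contains a ring. H7 is the atom handed over, from C7 to N9, and C7 is the carbon that attaches to C8. C8-N9 drops to a single bond. At the saddle point the reacting atoms C7, C8, N9 and H7 form a ring of four atoms. New in the product is the link between two carbons that bear no hydrogen: C8 now has two methyl groups, an amino group built on N9 with its two hydrogens, and C7; C7 has two amino groups, a hydroxyl group and C8.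

Gas phase, electronic energies, barriers from the separated molecules; the geometries come from B3LYP-D3(BJ)/def2-SVP. +1.6 kcal/mol: by so much this step's barrier moves from M06-2X/def2-TZVP, 80.6 kcal/mol, to ωB97M-V/def2-TZVP, 82.2 kcal/mol. The 76 steps of its class computed alike show -0.9 kcal/mol in the median for that change, eight of ten between -1.6 kcal/mol and +0.5 kcal/mol: this step lies over the upper end of that span. The class's median move, -0.9 kcal/mol, is smaller than the allowance, so it is the allowance that counts; what carries over to a next step computed alike is the barrier at M06-2X/def2-TZVP plus the class's median, with an allowance of 1.4 kcal/mol, as an estimate of the barrier at ωB97M-V/def2-TZVP: it held in eight of ten or more of these steps. 1.6 kcal/mol is this step's miss with nothing added, 2.5 kcal/mol its miss with the median added (80.6 kcal/mol gives 79.7 kcal/mol, against 82.2 kcal/mol at ωB97M-V/def2-TZVP); the second is outside the allowance; for this one step adding the median widens the miss. This step is itself among the 76 steps counted.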